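I read the drawing first: `O=c1o[cH:9][cH:2][cH:6][c:8]1C(F)(F)F.c1coc([C:1]#[CH:4])n1>>O=C1O[C@@H:9]2[CH:2]=[CH:6][C@@:8]1(C(F)(F)F)[CH:4]=[C:1]2c1ncco1`. The trifluoromethyl group sits on C8, and C8 stands beside the lactone carbonyl carbon. The ring oxygen sits on C9. On the other partner, C1 carries the oxazole ring and C4 carries a hydrogen. So the ring ends are C8 and C9, and the alkyne ends are C4 and C1. C8-C4 forms. C9-C1 forms. That makes two new bonds. In the product, C6-C2 rises to a double bond, C1-C4 drops from a triple to a double bond, and C8-C6 and C2-C9 each drop to a single bond.

As drawn, from left to right, this step is a Diels-Alder reaction of a 2-pyrone with an alkyne.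

What would one expect from these structures? The forecaster reasoned that the pyrone ring would have to give up a stabilization of its own. That should make it a poorer diene than an open-chain one and should raise the barrier. The forecaster judged the electronic match to be weak. It thought the trifluoromethyl group and the oxazole ring would both withdraw electrons. The ring oxygen on C9 was thought to help that end bond to C1. The forecaster expected the oxazole ring to lower the barrier slightly through conjugation. The forecaster reasoned that trading pi bonds for sigma bonds would release energy, and that the lost ring stabilization and the bridged bicycle would take back a good share.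

Now I need numbers, and I fix the terms of the count. The level is ωB97M-V/def2-TZVP//B3LYP-D3(BJ)/def2-SVP in the gas phase and the energies are given in electronic energy, unless something else is named; a barrier is counted from the separated molecules.

I take the bare electronic energy first. The calculation finds a barrier in electronic energy above the separated molecules at ωB97M-V/def2-TZVP//B3LYP-D3(BJ)/def2-SVP in the gas phase that comes to 18.1 kcal/mol. The blind forecast of 27.0 kcal/mol for the barrier in electronic energy above the separated molecules at ωB97M-V/def2-TZVP//B3LYP-D3(BJ)/def2-SVP in the gas phase came out 8.9 kcal/mol too high.

I go on, one kind of energy at a time. Zero-point energy is next, and it leaves me with a barrier in electronic energy with zero-point energy above the separated molecules at ωB97M-V/def2-TZVP//B3LYP-D3(BJ)/def2-SVP in the gas phase that comes to 18.9 kcal/mol. Enthalpy gives me a barrier in enthalpy above the separated molecules at ωB97M-V/def2-TZVP//B3LYP-D3(BJ)/def2-SVP in the gas phase that comes to 18.4 kcal/mol. Free energy brings a barrier in free energy (harmonic, 1 atm) above the separated molecules at ωB97M-V/def2-TZVP//B3LYP-D3(BJ)/def2-SVP in the gas phase that comes to 32.2 kcal/mol. Going from electronic energy to free energy (harmonic, 1 atm) at B3LYP-D3(BJ)/def2-SVP in the gas phase raises the barrier, counted from the separated molecules, by 14.1 kcal/mol. With the low modes treated after Grimme, I read a barrier in free energy (low modes after Grimme, 1 atm) above the separated molecules at ωB97M-V/def2-TZVP//B3LYP-D3(BJ)/def2-SVP in the gas phase that comes to 33.0 kcal/mol.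

The standard state remains. The standard state of a dissolved species is the reference concentration at which its free energy is counted. On the molar footing I have a barrier in free energy (harmonic, 1 M) above the separated molecules at ωB97M-V/def2-TZVP//B3LYP-D3(BJ)/def2-SVP in the gas phase that comes to 30.3 kcal/mol. The low-mode treatment on that footing gives a barrier in free energy (low modes after Grimme, 1 M) above the separated molecules at ωB97M-V/def2-TZVP//B3LYP-D3(BJ)/def2-SVP in the gas phase that comes to 31.2 kcal/mol.

Where does the count start? The two partners can meet in a complex ahead of the saddle point, and that minimum is a starting point of its own. From it I read a barrier in electronic energy above the complex of the two partners at ωB97M-V/def2-TZVP//B3LYP-D3(BJ)/def2-SVP in the gas phase that comes to 24.9 kcal/mol. The same start in free energy gives a barrier in free energy (harmonic, 1 atm) above the complex of the two partners at ωB97M-V/def2-TZVP//B3LYP-D3(BJ)/def2-SVP in the gas phase that comes to 27.9 kcal/mol.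

Last, I ask where the step leads. The blind forecast of -24.0 kcal/mol for the reaction energy in electronic energy between the separate, relaxed molecules of the two sides at ωB97M-V/def2-TZVP//B3LYP-D3(BJ)/def2-SVP in the gas phase came out 22.0 kcal/mol too high. The two sides show a reaction energy in electronic energy between the separate, relaxed molecules of the two sides at ωB97M-V/def2-TZVP//B3LYP-D3(BJ)/def2-SVP in the gas phase that comes to -46.0 kcal/mol. The path shows a reaction energy in electronic energy between the minima at the two ends of the path at ωB97M-V/def2-TZVP//B3LYP-D3(BJ)/def2-SVP in the gas phase that comes to -39.3 kcal/mol. Its ends also show a reaction energy in electronic energy between the minima at the two ends of the path at B3LYP-D3(BJ)/def2-SVP in the gas phase that comes to -34.6 kcal/mol.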